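`CC(C)/[CH:8]=[S+:6]/[O-:2].C1CC1[CH:3]=[CH2:7]`

What does swapping the group on C3 do to the barrier of this ring closure, and which of the two new bonds looks different at the transition state?

Here is the pair. The cyclopropyl member: `CC(C)/[CH:8]=[S+:6]/[O-:2].C1CC1[CH:3]=[CH2:7]>>CC(C)[C@@H:8]1[S:6][O:2][C@H:3](C2CC2)[CH2:7]1`. The methoxycarbonyloxy member: `CC(C)/[CH:8]=[S+:6]/[O-:2].COC(=O)O[CH:3]=[CH2:7]>>COC(=O)O[C@@H:3]1[O:2][S:6][C@H:8](C(C)C)[CH2:7]1`.

Same dipole in both, `CC(C)/[CH:8]=[S+:6]/[O-:2]`, with S6 in the middle, C8 carrying the isopropyl group and O2 at the other end. The alkene partner has the same core in both as well: C3 double-bonded to the methylene end C7. What differs is the group on C3: cyclopropyl, attached through a ring carbon, or methoxycarbonyloxy, attached through an oxygen. Two bonds form, C8-C7 and O2-C3, and O2, S6, C8, C7 and C3 end up in a ring of five atoms. So the changed group sits directly on an atom that gains a bond in this step.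

Open questions for these notes: how high is each barrier? Does O2-C3 differ between the two transition states, and does C8-C7 differ as well? Where does each step end?

Convention for everything below: unless the sentence names something else, read every energy as electronic energy at ωB97M-V/def2-TZVP on geometries from B3LYP-D3(BJ)/def2-SVP in the gas phase and every barrier as measured from the separated molecules. Each member's transition state is the endo one; the exo paths are not compared here.

Now the barrier itself. In the calculation, going from the cyclopropyl member to the methoxycarbonyloxy member lowers the barrier in electronic energy above the separated molecules at ωB97M-V/def2-TZVP//B3LYP-D3(BJ)/def2-SVP in the gas phase by 2.5 kcal/mol, from 20.1 kcal/mol to 17.6 kcal/mol. For comparison, the barrier in electronic energy above the separated molecules at B3LYP-D3(BJ)/def2-SVP in the gas phase for the methoxycarbonyloxy member, 6.7 kcal/mol, is lower than that for the cyclopropyl member, 8.1 kcal/mol.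

Next, the two transition states, one bond at a time. Start with O2-C3, the bond that ends on the carbon holding the changed group. The optimised structures have it that O2-C3 at the transition state of the methoxycarbonyloxy member, 2.27 Å, is shorter than that bond at the transition state of the cyclopropyl member, 2.34 Å. Then C8-C7, the new bond at C7, the neighbour of C3. Here C8-C7 at the transition state of the methoxycarbonyloxy member, 2.15 Å, is longer than that bond at the transition state of the cyclopropyl member, 2.11 Å.

How far has each bond come? A word on the measure: bond orders are Wiberg bond orders in the IAO basis, at B3LYP-D3(BJ)/def2-SVP. The two members are about the same in the share of its change in bond order that C8-C7 has made and the share of its change in bond order that O2-C3 has made, all at the transition state. Setting the two new bonds against each other, at the transition state of the cyclopropyl member, O2-C3 is less advanced than C8-C7. Along the path, the transition state is early in both members.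

Where does each step end? By the calculation, the reaction energy in electronic energy between the separate, relaxed molecules of the two sides at ωB97M-V/def2-TZVP//B3LYP-D3(BJ)/def2-SVP in the gas phase for the cyclopropyl member, -37.3 kcal/mol, is higher than that for the methoxycarbonyloxy member, -40.6 kcal/mol.

Now the distances at the transition state: which one goes along with the barrier in this pair?

In this pair the lower barrier in electronic energy above the separated molecules at ωB97M-V/def2-TZVP//B3LYP-D3(BJ)/def2-SVP in the gas phase goes with the shorter O2-C3 distance at the transition state.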